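Question: trace the step `C1CC1[NH2+:8][BH3-:1].COC(OC)[CH:6]=[O:2]>>C1CC1[NH:8][BH2:1].COC(OC)[CH2:6][OH:2]` along its reaction path, from the bonds that change to the barrier.

Answer: two bonds have to be made, H8-O2 and H1-C6, and two have to be broken, H8-N8 and B1-H1. The step drawn here, read from left to right, is a transfer of two hydrogens from an amine borane to a carbonyl group.

On the left stands `[BH3-:1][NH2+:8]C1CC1`. N8 carries a three-membered carbon ring, B1, H8 and another hydrogen, and it has a formal positive charge. B1 carries H1 and two other hydrogens, and it has a formal negative charge. Beside it stands `COC([CH:6]=[O:2])OC`, in which C6 is doubly bonded to O2 and joined to a carbon with two methoxy groups. On the right, `[BH2:1][NH:8]C1CC1` has neither H8 on N8 nor H1 on B1, and both formal charges are gone. Its partner `COC([CH2:6][OH:2])OC` holds the former H1 on C6 and the former H8 on O2, and C6-O2 drops to a single bond. So H8 moves from nitrogen to oxygen and H1 moves from boron to carbon. The ring and the methoxy groups carry none of the bonds that form or break.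

In this answer, energies are given in electronic energy at B3LYP-D3(BJ)/def2-SVP in the gas phase and a barrier is counted from the complex of the two partners, unless something else is named. Here, by bond order is meant the Wiberg bond order in the IAO basis.

On the path, the atoms to watch are H8 and H1. 1% into the stretch of the path in which the bonds change, the electronic energy at B3LYP-D3(BJ)/def2-SVP in the gas phase stands at 4.4 kcal/mol above the complex of the two partners; H8-O2 is 1.77 Å long (bond order 0.08), H1-C6 is 2.03 Å long (0.07), H8-N8 is 1.04 Å long (0.82), B1-H1 is 1.24 Å long (0.88).

Where does the transition state lie? The transition state comes at 44% of the stretch of the path in which the bonds change.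

How high is it? The calculation gives a barrier that comes to 7.0 kcal/mol above the complex of the two partners, in electronic energy at B3LYP-D3(BJ)/def2-SVP in the gas phase. Beside it stands a barrier that comes to 12.0 kcal/mol above the complex of the two partners, in electronic energy at ωB97M-V/def2-TZVP//B3LYP-D3(BJ)/def2-SVP in the gas phase.

How far have the four bonds come there, by bond order? The four forming and breaking bonds have made 34% of their change in bond order at the transition state, on average: by that measure (under 40% early, over 60% late) it is early; where it lies on the way, in per cent of the stretch, is another measure.

How do the two bonds at H1 compare there? B1-H1 and H1-C6 are about equally far along at the transition state.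

And the two bonds at H8? H8-O2 and H8-N8 are about equally far along at the transition state.

Which is further on, B1-H1 or H8-O2? At the transition state, B1-H1 is further along than H8-O2.

Turning to H8 and H1 again, 44% into the stretch of the path in which the bonds change, the electronic energy at B3LYP-D3(BJ)/def2-SVP in the gas phase stands at 7.0 kcal/mol above the complex of the two partners; H8-O2 is 1.43 Å long (bond order 0.24), H1-C6 is 1.41 Å long (0.40), H8-N8 is 1.11 Å long (0.65), B1-H1 is 1.36 Å long (0.53).

The point at 44% of that stretch is not the path's end: its energy stands 29.7 kcal/mol above the minimum at the product end of the path. The step comes with a reaction energy that comes to -22.7 kcal/mol between the minima at the two ends of the path, in electronic energy at B3LYP-D3(BJ)/def2-SVP in the gas phase.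

Do H8-N8 and H8-O2 change one after the other or together? Along the path H8-O2 and H8-N8 change together. Along the path the bonds change in one stage.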